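`CC(C)(C)[NH2+:7][BH3-:4].C[CH:9]=[O:2]>>CC(C)(C)[NH:7][BH2:4].C[CH2:9][OH:2]`

`CC(C)(C)[NH2+:7][BH3-:4].[CH2:9]=[O:2]>>CC(C)(C)[NH:7][BH2:4].[CH3:9][OH:2]`

The pair shown is made of two reactions of a single class: from left to right as drawn, a transfer of two hydrogens from an amine borane to a carbonyl group each time.

The left-hand side of both the methyl member and the hydrogen member holds the same amine borane, with a tert-butyl group on N7, a positive formal charge on N7 and a negative formal charge on B4. Beside it stands a carbonyl compound with a double bond between C9 and O2. The right-hand side of each member holds a neutral molecule in which N7 is bonded to B4, and an alcohol. Two bonds form, H7-O2 and H4-C9. Two bonds break, H7-N7 and B4-H4. C9-O2 drops to a single bond. The formal charges on N7 and B4 are gone on the right-hand side. The one changed group sits on C9, an atom whose bonds change, on each side of the reaction: a methyl group in the methyl member, a hydrogen in the hydrogen member.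

The four numbers rest on the structures optimised in the gas phase; only the medium changes; the reaction energies stay electronic and at B3LYP-D3(BJ)/def2-SVP; a reaction energy is, for both members, the difference between the separate, relaxed molecules of the two sides, left-hand side subtracted from right-hand side; a difference of 1.0 kcal/mol or less is too close to call; above that, the lower reaction energy is the more negative or less positive one. The methyl member has a reaction energy of -18.9 kcal/mol in the gas phase, the hydrogen member one of -24.5 kcal/mol; the hydrogen member's reaction energy is the lower of the two, by 5.6 kcal/mol. The methyl member's reaction energy in a conductor-like polarizable continuum model of acetonitrile amounts to -10.6 kcal/mol, the hydrogen member's to -16.8 kcal/mol: the hydrogen member is lower in reaction energy by 6.2 kcal/mol. The difference, the hydrogen member's reaction energy less the methyl member's, is itself a reaction energy: that of a formal exchange, the hydrogen member's reaction run forwards and the methyl member's run backwards. The step from the gas phase to the conductor-like model of acetonitrile changes the reaction energy of the methyl member by +8.3 kcal/mol and that of the hydrogen member by +7.7 kcal/mol; that takes the difference from -5.6 kcal/mol to -6.2 kcal/mol: a change of 0.6 kcal/mol. In this class, where 271 pairs of 249 reactions are counted, signs aside, the median is 10.4 kcal/mol for a reaction energy's shift and 0.6 kcal/mol for a difference's change, and 1.3 kcal/mol bounds the change in eight pairs out of ten; 198 pairs can be ranked in the gas phase, and in the conductor-like model of acetonitrile the ranking is unchanged in 183, reversed in 1 and lost, as too close, in 14; this pair was itself counted. If the pair is a new one of this class, the difference in the gas phase is kept as the estimate in the conductor-like model of acetonitrile, with 1.3 kcal/mol either way covering eight cases out of ten; the ranking is kept in 183 of 198 ranked pairs; for a single reaction energy the median shift is 10.4 kcal/mol, two times the difference's 0.6 kcal/mol or more; whether the continuum model is right in itself, these counts do not say. In this pair the difference changes by 0.6 kcal/mol, within the rule's 1.3 kcal/mol; in the gas phase as in the conductor-like model of acetonitrile, the lower reaction energy belongs to the hydrogen member.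

How often such an estimate holds was counted on some computed cases of the class; for further cases it may hold less often.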